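`N#C[C:2]([CH:5]=[CH2:6])=[CH2:8].C[C:1](c1ccccc1)=[S:7]>>C[C@@:1]1(c2ccccc2)[CH2:6][CH:5]=[C:2](C#N)[CH2:8][S:7]1`

`C[C:2]([CH:5]=[CH2:6])=[CH2:8].C[C:1](c1ccccc1)=[S:7]>>C[C:2]1=[CH:5][CH2:6][C@@:1](C)(c2ccccc2)[S:7][CH2:8]1`

The two reactions drawn here belong to one class: read from left to right, each is a hetero-Diels-Alder reaction of a diene with a thiocarbonyl compound.

One group separates the two drawings: C2 of the diene carries a cyano group in the cyano member and a methyl group in the methyl member. Everything else is identical. The diene is a chain of four carbons, running C8, C2, C5, C6, with double bonds at C2-C8 and C6-C5 and a single bond at C5-C2. The partner in both members is a thioketone: C1 is double-bonded to S7 and also carries a phenyl ring and a methyl group. That methyl on C1 belongs to the partner and is not the group that varies.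

For both members, C6-C1 forms, joining one end of the diene to the thiocarbonyl carbon, and C8-S7 forms, joining the other end to sulfur. No atom parts from another. C6-C5, C2-C8 and C1-S7 each drop to a single bond, and C5-C2 rises to a double bond.

C2 is an inner carbon of the diene. It takes on no new partner, but it stands in two bonds that change order, and it is directly attached to C8, which gains the new bond to S7. The varied group sits on that inner carbon.

Each product is a six-membered ring of five carbons and one sulfur, in the sequence C1, C6, C5, C2, C8, S7. Its one ring double bond is C5-C2, with the cyano or methyl group on C2, and C1 bears the phenyl ring and the methyl group.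

At 1.0 kcal/mol or less a gap counts as too close to call; one set of geometries, from B3LYP-D3(BJ)/def2-SVP, serves both levels; the numbers compared are electronic energies in the gas phase; both members' barriers are counted from the separated molecules.

At M06-2X/def2-TZVP the barrier is 11.4 kcal/mol for the cyano member and 12.7 kcal/mol for the methyl member; the gap is 1.3 kcal/mol, and the lower barrier is the cyano member's.

For the cyano member the barrier at ωB97M-V/def2-TZVP is 12.4 kcal/mol, for the methyl member it is 13.4 kcal/mol; the gap, 1.0 kcal/mol, is too close to call.

With the change of level the cyano member's barrier moves by +1.0 kcal/mol and the methyl member's by +0.7 kcal/mol; the gap, the methyl member's barrier less the cyano member's, goes from +1.3 kcal/mol to +1.0 kcal/mol: a move of 0.3 kcal/mol.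

Among 31 counted pairs that 52 reactions of the class form, the same change of level moves a barrier by 0.7 kcal/mol in the median and a pair's gap by 0.1 kcal/mol, sizes without sign; eight of ten gaps move by 0.2 kcal/mol or less; of the 16 pairs with a called gap at M06-2X/def2-TZVP the order is the same at ωB97M-V/def2-TZVP for 14, the other way round for none and too close to call for 2; this pair is among those counted.

Turning to a further pair of the class, what the gap is at M06-2X/def2-TZVP serves as the estimate at ωB97M-V/def2-TZVP, and eight of ten stay within 0.2 kcal/mol of that; the barriers themselves move at least twice as far: 0.7 kcal/mol in the median against 0.1 kcal/mol; what is counted is what the change of level does to a pair's gap, not the error of either level.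

This pair's gap moves by 0.3 kcal/mol, beyond the allowance of 0.2 kcal/mol; and the order that is called at M06-2X/def2-TZVP cannot be called at ωB97M-V/def2-TZVP.

How often such an estimate holds was counted on some computed cases of the class; for further cases it may hold less often.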